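`C[C:6](=[O:4])[N:2](C=O)[CH3:1]`

The bonds of this step change in a ring of four reacting atoms at the saddle point, C1, N2, C6 and O4, and the reaction as drawn is `C[C:6](=[O:4])[N:2](C=O)[CH3:1]>>C/[C:6]([O:4][CH3:1])=[N:2]\C=O`. A carbon-oxygen bond forms, a carbon-nitrogen bond breaks, a carbon-nitrogen single bond becomes a double bond and a carbon-oxygen double bond becomes a single bond: this step and the other members of its class, steps that start from one molecule, taken from two public data sets and computed anew, share this pattern of bonds. In the steps of one class the same bonds change and the same ones share an atom; the members have at most 10 non-hydrogen atoms. The reactant is an imide: one nitrogen, N2, carries three carbon groups, and two of them are carbonyl groups. C1 is the carbon of the methyl group on N2, with three hydrogens and N2 as its one heavy neighbour. C6 is the carbonyl carbon of the acetyl group, and it bears O4, N2 and a methyl group of its own. The third group on N2 is a formyl group, whose carbon carries one hydrogen and a carbonyl oxygen outside the reacting atoms. O4 is bonded to C6 alone in the reactant, and N2 has three single bonds as drawn. In the step the C1-N2 bond breaks and the C1-O4 bond forms, which hands the methyl group from nitrogen to oxygen. The N2-C6 bond rises to a double bond, and the C6-O4 bond drops to a single bond. The product is an imidate: O4 now carries C1 as a methoxy group on C6, and N2 bears the formyl group and a double bond to C6. B3LYP-D3(BJ)/def2-SVP for energies, geometries and harmonic frequencies alike, an ideal gas at 298.15 K and 1 atm; in this class one molecule passes through the saddle point, and barriers count from the minimum at the reactant end of the path. Three terms lead from the electronic barrier to the free energy of activation: zero-point energy, thermal enthalpy, and minus the temperature times the entropy, each as a change. This step's barrier: 73.3 kcal/mol in electronic energy, 69.8 kcal/mol in free energy; the correction is -3.5 kcal/mol. -1.0 kcal/mol is the entropy term by itself: translation and nearly all rotation of the single molecule carry through to the saddle point unchanged. Over 111 counted steps of the class: a median correction of -2.3 kcal/mol, -3.1 kcal/mol to -1.1 kcal/mol for four in five; this step's correction lies under that range. To estimate a further step of this class, take 2.3 kcal/mol off its electronic barrier and expect to be within 1.2 kcal/mol, as for at least four in five counted steps. Here: 71.0 kcal/mol with the median correction, 69.8 kcal/mol by the calculation: 1.2 kcal/mol apart, inside the margin; the margin is the longer of that range's two sides from the median, so a step beyond the end nearer the median can still lie inside it.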